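Could you walk me through what happens in `C[C:5]#[N+:6][O-:8].COC[C:2]#[N:3]>>COC[c:2]1[o:8][n:6][c:5](C)[n:3]1`?

Start with the bonds: C5-N3 forms and O8-C2 forms. Nothing is drawn as breaking, though the triple bonds C5-N6 and N3-C2 both end up inside a ring. As drawn, from left to right, this step is a 1,3-dipolar cycloaddition of a nitrile oxide to a nitrile. Partner A is `C[C:5]#[N+:6][O-:8]`, which bears C5, N6 and O8, and partner B is `COC[C:2]#[N:3]`, which bears C2 and N3. C5 bears a methyl group and C2 bears a methoxymethyl group. The product holds a five-membered ring of two carbons, two nitrogens and one oxygen.

That leaves several open questions. How far apart are the new bonding atoms at the transition state, and how much has each bond changed there? Does charge pass from one partner to the other? What does it cost to bend each partner into shape?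

Take the geometry. In the calculation the reacting atoms form a ring of five atoms at the transition state, with 2.04 Å for C5-N3 and 2.19 Å for O8-C2 at the transition state. The product has a C5-N3 distance of 1.38 Å at the product end of the path and an O8-C2 distance of 1.34 Å.

Now for the bonding. Here by bond order is meant the Wiberg bond order in the IAO basis, by charge the IAO charge, at B3LYP-D3(BJ)/def2-SVP. The new bonds show C5-N3 with a bond order of 0.32 at the transition state and O8-C2 with a bond order of 0.23, while the bonds inside the partners show C5-N6 with a bond order of 2.14, N3-C2 with a bond order of 2.59 and N6-O8 with a bond order of 1.33. C5-N3 has made 26% of its change in bond order, and O8-C2 has made 20% of its change in bond order. The two forming bonds have made 23% of their change in bond order on average, and the structure has a synchronicity of 0.87 at the transition state. The saddle point is early, and the path has a single stage.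

What about charge? The calculation places a net charge of 0.01 e on partner A at the transition state and a net charge of -0.01 e on partner B at the transition state.

Next come the energies, and the level is ωB97M-V/def2-TZVP//B3LYP-D3(BJ)/def2-SVP in the gas phase and the energies are given in free energy (low modes after Grimme, 1 M), unless something else is named; a barrier is counted from the complex of the two partners. What about the bending? The electronic distortion energy of partner A at B3LYP-D3(BJ)/def2-SVP in the gas phase, 22.8 kcal/mol, is larger than that of partner B, 2.8 kcal/mol. Contact between the two brings an electronic interaction energy of -17.0 kcal/mol between the two distorted partners at the transition state at B3LYP-D3(BJ)/def2-SVP in the gas phase.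

How high is the climb? The calculation finds a barrier of 19.9 kcal/mol in free energy (low modes after Grimme, 1 M) above the complex of the two partners at ωB97M-V/def2-TZVP//B3LYP-D3(BJ)/def2-SVP in the gas phase.

And where does the step end? It closes with a reaction energy in free energy (low modes after Grimme, 1 M) between the minima at the two ends of the path at ωB97M-V/def2-TZVP//B3LYP-D3(BJ)/def2-SVP in the gas phase that comes to -46.1 kcal/mol.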